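As drawn, `C=[CH:4][N:8](ON)[CH2:1][NH:2]C>>C=[CH:4][NH:2]C.NO[N:8]=[CH2:1]` has one nitrogen, N8, carrying three groups: a vinyl group bound through C4, an aminooxy group bound through its oxygen, and a methylene carbon, C1. A class here gathers steps in which the same bonds change; in this step a carbon-nitrogen bond forms, two carbon-nitrogen bonds break and a carbon-nitrogen single bond becomes a double bond; its fellow members are steps that start from one molecule, from a public data set, recomputed here. The sorting looks at the changing bonds and at which of them share an atom, at nothing beyond in the molecule; the members hold up to 10 non-hydrogen atoms.

The reactant is `C=[CH:4][N:8]([CH2:1][NH:2]C)ON`, an open chain. C1 links N8 to N2, and N2 carries one hydrogen and a methyl group. C4 is the inner carbon of the vinyl group and holds one hydrogen. The aminooxy oxygen is bonded to N8 on one side and to a terminal amino nitrogen on the other. N2 and C4 share no bond in the reactant; N8 and C1 lie between them along the chain.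

In the step, N2-C4 forms, C4-N8 breaks and N2-C1 breaks. C1-N8 rises to a double bond. At the saddle point the reacting atoms N2, C1, N8 and C4 form a ring of four atoms. One molecule splits into two: `C=[CH:4][NH:2]C`, in which N2 now bears the vinyl group directly, and `[CH2:1]=[N:8]ON`, in which N8 is double-bonded to C1, now a terminal methylene.

Counted from the minimum at the reactant end of the path: electronic energies, gas phase, geometries from B3LYP-D3(BJ)/def2-SVP throughout. -0.1 kcal/mol: by so much this step's barrier moves from B3LYP/def2-SVP, 67.4 kcal/mol, to B3LYP-D3(BJ)/def2-SVP, 67.3 kcal/mol. Over 162 steps of the class, computed alike, that change has a median of -0.7 kcal/mol; its middle eight tenths run from -1.6 kcal/mol to +0.2 kcal/mol: this step lies inside that span. A median move of -0.7 kcal/mol is less than the scatter around it: the allowance counts for more than the median; for a next step computed alike expect the barrier at B3LYP-D3(BJ)/def2-SVP within 0.9 kcal/mol of its barrier at B3LYP/def2-SVP plus the class's median: eight of ten or more of the counted steps lay inside. Taken as it is, this step's barrier at B3LYP/def2-SVP misses the one at B3LYP-D3(BJ)/def2-SVP by 0.1 kcal/mol; with the median added it reads 66.7 kcal/mol and misses by 0.6 kcal/mol: within the allowance; on this step the median added makes the miss larger, not smaller. The 162 steps counted include this step.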